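`COC(=O)C[N+:9](=[CH2:1])[O-:6].FC[C:2]#[CH:5]>>COC(=O)C[N:9]1[CH2:1][C:2](CF)=[CH:5][O:6]1`

`COC(=O)C[N+:9](=[CH2:1])[O-:6].FC(F)C[C:2]#[CH:5]>>COC(=O)C[N:9]1[CH2:1][C:2](CC(F)F)=[CH:5][O:6]1`

Read from left to right, both reactions drawn here are of one class: each is a 1,3-dipolar cycloaddition of a nitrone to an alkyne.

The fluoro member and the difluoromethyl member start from one and the same nitrone, so I only need to note it once. C1 is a bare methylene end, doubly bonded to N9. N9 has the formal plus charge and carries O6, with the formal minus charge, plus a methylene leading to a methyl ester. The partner in each case is a terminal alkyne: C5 bears the hydrogen, C2 the side chain. Bond changes, identical for both: C1-C2 forms and O6-C5 forms, which closes the ring. C1-N9 drops to a single bond. C2-C5 is triple in the alkyne and double in the product. No bond breaks as drawn. Now the one change. In each alkyne a methylene sits directly on C2, an atom that gains a bond. In the fluoro member that methylene carries a fluorine; in the difluoromethyl member it carries a difluoromethyl group. So the changed group sits next to a reacting atom, on the neighbouring carbon. Each product is a neutral five-membered ring of N9, C1, C2, C5 and O6, with the ester side chain on N9 and the alkyne's side chain still on C2.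

For either member a barrier is the height above the separated molecules; no structure is optimised anew in the solvent model: the geometries are the gas-phase ones; no lower barrier is named where the two lie within 1.0 kcal/mol; all barriers here are electronic energies from one level, B3LYP-D3(BJ)/def2-SVP.

In the gas phase, the fluoro member has a barrier of 2.7 kcal/mol and the difluoromethyl member one of 3.6 kcal/mol: 0.9 kcal/mol apart, and so too close to call.

In a conductor-like polarizable continuum model of toluene the calculation gives 5.3 kcal/mol for the fluoro member and 6.6 kcal/mol for the difluoromethyl member, a gap of 1.3 kcal/mol with the fluoro member as the lower.

Set against the gas phase, the conductor-like model of toluene moves the fluoro member's barrier by +2.6 kcal/mol and the difluoromethyl member's by +3.0 kcal/mol; the gap between the two, counted as the difluoromethyl member's barrier less the fluoro member's, changes from +0.9 kcal/mol to +1.3 kcal/mol, by 0.4 kcal/mol.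

Across 266 counted pairs of 274 reactions in this class, barriers move by 2.2 kcal/mol in the median, gaps by 0.2 kcal/mol, each taken without its sign; in eight of ten pairs the gap moves by 0.4 kcal/mol at most; the order that is called in the gas phase, in 183 pairs, stands in the conductor-like model of toluene in 173, is turned round in none and is too close to call in 10; this pair is one of those counted.

When a further pair of the class is taken up, what the gap is in the gas phase serves as the estimate in the conductor-like model of toluene, and eight of ten stay within 0.4 kcal/mol of that; against a gap's 0.2 kcal/mol, a barrier's own median move is 2.2 kcal/mol: twice as much or more; the 0.4 kcal/mol comes from the spread of the gaps' moves and says nothing of the error of the continuum model.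

With 0.4 kcal/mol, the move of this pair's gap lies within the allowance of 0.4 kcal/mol; the order of the two is too close to call in the gas phase and called in the conductor-like model of toluene, with the fluoro member the lower.

How often such an estimate holds was counted on some computed cases of the class; for further cases it may hold less often.

On the same geometries the more reliable ωB97M-V/def2-TZVP gives gas-phase barriers of 9.0 kcal/mol for the fluoro member and 10.9 kcal/mol for the difluoromethyl member. By those values the fluoro member has the lower barrier.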